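Let us put the two structures on the board, `N/[N:5]=[C:6](/N)[N:1](N)[CH:8]=O` on the left and `N[N:5]([CH:8]=O)/[C:6](N)=[N:1]/N` on the right, and begin where the forecaster began. The forecaster reasoned that the two ends of the step are the same kind of molecule with the roles of the two hydrazine-bearing nitrogens exchanged. It reasoned that the step should therefore be close to thermoneutral, and that the transition state should be central. The forecaster pictured the formyl carbon bridging both nitrogens, and it expected the forming and the breaking bond to be of similar length. The forecaster thought that the product side would be marginally better off, so it guessed the forming bond to be slightly the longer of the two.

On the barrier, the forecaster argued that the amino groups on the core should make both nitrogens reasonably nucleophilic and reasonably good leaving groups, which it thought would ease the four-centre arrangement. It also reasoned that the small cyclic arrangement and a partial loss of conjugation in the core would keep the cost up. From these two considerations the forecaster inferred its value for the barrier.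

Now we read the drawing ourselves. The formyl carbon C8 sits on N1 in the reactant. In the product it sits on N5. So N1-C8 breaks and C8-N5 forms, both at one carbon. C6 lies between the two nitrogens. C6-N5 drops to a single bond, and N1-C6 rises to a double bond. The reacting atoms N1, C6, N5 and C8 close a ring of four atoms at the transition state.

We turn to the geometry, starting with the new bond. The optimised saddle point has a C8-N5 distance of 2.21 Å at the transition state, against a C8-N5 distance of 1.38 Å at the product end of the path. On this distance, the blind forecast of 1.98 Å for C8-N5 at the transition state came out 0.23 Å too short.

Next we look at the old bond. Here the calculation finds an N1-C8 distance of 1.48 Å, and the bond starts from an N1-C8 distance of 1.37 Å at the reactant end of the path. The blind forecast of 1.92 Å for N1-C8 at the transition state came out 0.44 Å too long.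

What moves along the reaction coordinate at that point? The saddle point carries a single imaginary frequency of 270i cm-1, and of the stretching of the two forming and breaking bonds in the imaginary mode, C8-N5 makes up 98%.

How far have the bonds themselves come? A word on conventions: charges are IAO charges and bond orders are Wiberg bond orders in the IAO basis, at B3LYP-D3(BJ)/def2-SVP. We find a C8-N5 bond order of 0.28 at the transition state and an N1-C8 bond order of 0.87. In the core, C6 shows an N1-C6 bond order of 1.26 and a C6-N5 bond order of 1.30. Expressed as progress, C8-N5 has made 23% of its change in bond order, and N1-C8 has made 28% of its change in bond order. For the pair, the two forming and breaking bonds have made 26% of their change in bond order on average. As to where the saddle point lies along the path, the blind forecast that the transition state would be central does not hold: this is an early transition state.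

The charges can go on the board as well. N5 bears -0.26 e on N5 at the reactant end of the path and -0.41 e on N5 at the transition state. For the formyl carbon we write 0.27 e on C8 at the reactant end of the path and 0.26 e on C8 at the transition state.

That leaves the energies, and we fix the convention before we write any: the level is ωB97M-V/def2-TZVP//B3LYP-D3(BJ)/def2-SVP in the gas phase and the energies are given in electronic energy, unless something else is named; a barrier is counted from the minimum at the reactant end of the path. Between the two ends we have a -11.2 kcal/mol reaction energy in electronic energy between the minima at the two ends of the path at ωB97M-V/def2-TZVP//B3LYP-D3(BJ)/def2-SVP in the gas phase. At this level and between these minima, the step is further downhill than the forecaster's guess of close to thermoneutral. The climb to the four-membered saddle point comes out as a barrier in electronic energy above the minimum at the reactant end of the path at ωB97M-V/def2-TZVP//B3LYP-D3(BJ)/def2-SVP in the gas phase that comes to 35.2 kcal/mol. Set against that value, the blind forecast of 29.0 kcal/mol for the barrier in electronic energy above the minimum at the reactant end of the path at ωB97M-V/def2-TZVP//B3LYP-D3(BJ)/def2-SVP in the gas phase came out 6.2 kcal/mol too low.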